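Which bonds have to be made and broken to get from the left side to the right side of `O=[C:7]=[CH:1]/[CH:6]=[C:9](/Cc1ccccc1)[CH:5]=[CH2:3]>>O=[C:7]1[CH2:3][CH:5]=[C:9](Cc2ccccc2)[CH:6]=[CH:1]1`, and how does this step come out in the calculation?

C7-C3 is the one bond to be made, and it closes the chain into a ring. As drawn, from left to right, this step is a six-electron ring closure of a dienylketene to a cyclohexa-2,4-dienone.

On the left stands `[CH2:3]=[CH:5]/[C:9](=[CH:6]\[CH:1]=[C:7]=O)Cc1ccccc1`, an open chain of six carbons running C7, C1, C6, C9, C5, C3. One end of that chain is the ketene, with C7 bearing the oxygen and joined to C1 by a double bond. The other end is a vinyl group, in which C3 is a methylene end double-bonded to C5. Between these two ends lies the C6-C9 double bond, and C9 carries the benzyl group. On the right stands `O=[C:7]1[CH:1]=[CH:6][C:9](Cc2ccccc2)=[CH:5][CH2:3]1`, a six-membered ring ketone in which C7 is the carbonyl carbon and C3 is the ring's methylene carbon, tied to C7 by the new bond. The drawing shows no bond lost outright. C7-C1 drops to a single bond, C6-C9 drops to a single bond, and C5-C3 drops to a single bond. C1-C6 rises to a double bond, and C9-C5 rises to a double bond.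

The class is one in which one molecule becomes another; for both reaction energies the reactant side's energy is taken off the product side's: a difference between the minima at the two ends of the path; geometries, harmonic frequencies and energies are all computed at B3LYP-D3(BJ)/def2-SVP in the gas phase; each species counts as an ideal gas at 1 atm, 298.15 K. This step's reaction energy: -30.0 kcal/mol in electronic energy, -27.0 kcal/mol in free energy; the correction is +3.0 kcal/mol. +1.9 kcal/mol is the entropy term by itself: with the count of molecules unchanged, translation carries over and rotation nearly so; beside the entropy term stands +1.1 kcal/mol of zero-point energy and thermal enthalpy. Over all 550 computed steps in which one molecule becomes another, whatever their class, none larger than 23 non-hydrogen atoms, +0.7 kcal/mol is the median correction, and from -1.8 kcal/mol to +3.6 kcal/mol lie four in five; without a class to go by, the estimate is the electronic reaction energy plus 0.7 kcal/mol, give or take 2.9 kcal/mol. Narrowed to this class (67 counted steps) the median correction is +2.8 kcal/mol and four in five fall between +2.4 kcal/mol and +3.3 kcal/mol; the step told here stands inside that range. The finer rule puts the reaction energy in free energy of a further step of the class at its electronic reaction energy plus 2.8 kcal/mol, margin 0.5 kcal/mol, that range's farthest reach from its median; the margins told here describe the correction's spread, not the reaction energy's accuracy. On this step the coarser rule gives -29.3 kcal/mol against -27.0 kcal/mol computed: 2.3 kcal/mol apart, inside the coarser rule's margin of 2.9 kcal/mol. By the class's rule the estimate is -30.0 kcal/mol plus 2.8 kcal/mol, or -27.2 kcal/mol: a gap of 0.2 kcal/mol to the computed -27.0 kcal/mol, inside that rule's margin of 0.5 kcal/mol; of the two the class's rule lands nearer.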